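An acetyl group sits on each end of a carbon-nitrogen double bond, one on the nitrogen and one on the carbon: `C[C:6](/N=[CH:5]\[C:7](C)=O)=[O:1]>>C[C:6]1([O:1][C:7](C)=O)N=[CH:5]1`. A class here gathers steps in which the same bonds change; in this step a carbon-carbon bond forms, a carbon-oxygen bond forms, a carbon-carbon bond breaks and a carbon-oxygen double bond becomes a single bond; its fellow members are steps that start from one molecule, from two public data sets, recomputed here. In the steps of one class the same bonds change and the same ones share an atom; the members have at most 10 non-hydrogen atoms. C5 is the imine carbon: it carries one hydrogen, a double bond to the nitrogen and a single bond to C7, the ketone carbon of its acetyl group. C7 also bears a methyl group and a carbonyl oxygen. The nitrogen carries C6, the carbonyl carbon of the other acetyl group, and C6 bears a methyl group and the carbonyl oxygen O1. The starting material is open-chain, with no ring anywhere in it. In this one step, the C7-C5 bond breaks and the new C7-O1 bond forms. The C6-O1 double bond drops to a single bond, and the new C6-C5 bond forms. At the saddle point, the reacting atoms C5, C6, O1 and C7 form a ring of four atoms. New in the product is a three-membered ring of C5, C6 and the nitrogen, which holds the carbon-nitrogen double bond at C5. C6 now bears a methyl group and O1, and C7 is the carbonyl carbon of an ester group. Barriers from the minimum at the reactant end of the path, in electronic energy, in the gas phase, on geometries optimised at B3LYP-D3(BJ)/def2-SVP. This step's barrier is 76.6 kcal/mol at B3LYP-D3(BJ)/def2-SVP and 72.8 kcal/mol at ωB97M-V/def2-TZVP: it moves by -3.8 kcal/mol. Over 119 steps of the class, computed alike, that change has a median of -0.3 kcal/mol; its middle eight tenths run from -3.0 kcal/mol to +3.2 kcal/mol: this step lies under the lower end of that span. A small median move, -0.3 kcal/mol: the allowance is what to mind; for a next step of this class computed alike, add the class's median to its barrier at B3LYP-D3(BJ)/def2-SVP and allow 3.5 kcal/mol either way for the barrier at ωB97M-V/def2-TZVP: eight of ten or more of the counted steps lay inside. If nothing is added, this step's barrier at B3LYP-D3(BJ)/def2-SVP is 3.8 kcal/mol off the one at ωB97M-V/def2-TZVP; once the median is added the distance is 3.5 kcal/mol (the sum: 76.3 kcal/mol): within the allowance; that allowance is the span's longer side from the median: a step can lie beyond the end nearer the median and within the allowance. This step is one of the 119 steps counted.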